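`C[CH2:5][O:8][C:9](=O)[NH:3]O`

Four atoms make up the ring in which everything happens at the saddle point: C5, O8, C9 and N3. The starting material is `CCOC(=O)NO`, drawn with labels as `C[CH2:5][O:8][C:9](=O)[NH:3]O`. Its ethyl group hangs on O8 through C5, O8 is joined to the carbonyl carbon C9, and C9 carries the nitrogen N3, which in turn bears a hydroxyl group. The products are `C[CH2:5][NH:3]O` and `O=[C:9]=[O:8]`. To get there, the ethyl carbon has to change partners. C5-N3 forms, C5-O8 breaks and N3-C9 breaks. O8 stays on C9 and leaves with it, and C9-O8 rises to a double bond in the small molecule that is expelled. The whole change reads `C[CH2:5][O:8][C:9](=O)[NH:3]O>>C[CH2:5][NH:3]O.O=[C:9]=[O:8]`.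

For somebody who plans a route, the question is plain: how high is the climb to this four-membered arrangement, and how much does the answer depend on the level at which the energy is taken? All structures along the path, the saddle point and the minima on both sides, were optimised once only, and every other level is an energy evaluation on those same structures.

A word on conventions comes next: the level is B3LYP-D3(BJ)/def2-SVP in the gas phase and the energies are given in electronic energy, unless something else is named; a barrier is counted from the minimum at the reactant end of the path.

How high is the barrier, then? Keeping the structures of the saddle point and of the minima on both sides as B3LYP-D3(BJ)/def2-SVP gave them, the barrier in electronic energy above the minimum at the reactant end of the path in the gas phase is 55.8 kcal/mol at B3LYP-D3(BJ)/def2-SVP, 56.5 kcal/mol at B3LYP/def2-SVP, 63.9 kcal/mol at M06-2X/def2-TZVP and 59.6 kcal/mol at ωB97M-V/def2-TZVP.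

What does the step give back once the two products have parted? At the level of the geometries the calculation finds a reaction energy of -16.0 kcal/mol in electronic energy between the minima at the two ends of the path at B3LYP-D3(BJ)/def2-SVP in the gas phase. Leaving out the dispersion term gives a reaction energy of -16.4 kcal/mol in electronic energy between the minima at the two ends of the path at B3LYP/def2-SVP//B3LYP-D3(BJ)/def2-SVP in the gas phase. Next stands a reaction energy of -14.7 kcal/mol in electronic energy between the minima at the two ends of the path at M06-2X/def2-TZVP//B3LYP-D3(BJ)/def2-SVP in the gas phase. The remaining level yields a reaction energy of -16.1 kcal/mol in electronic energy between the minima at the two ends of the path at ωB97M-V/def2-TZVP//B3LYP-D3(BJ)/def2-SVP in the gas phase.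

Now the barrier differences, counted against the level of the geometries. As for the dispersion term, at B3LYP-D3(BJ)/def2-SVP, in electronic energy, the D3(BJ) dispersion term moves the barrier, counted from the minimum at the reactant end of the path, by 0.7 kcal/mol, which counts as about the same. For the next level in line, going from B3LYP-D3(BJ)/def2-SVP to M06-2X/def2-TZVP//B3LYP-D3(BJ)/def2-SVP, in electronic energy in the gas phase, raises the barrier, counted from the minimum at the reactant end of the path, by 8.2 kcal/mol. Finally, going from B3LYP-D3(BJ)/def2-SVP to ωB97M-V/def2-TZVP//B3LYP-D3(BJ)/def2-SVP, in electronic energy in the gas phase, raises the barrier, counted from the minimum at the reactant end of the path, by 3.9 kcal/mol.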